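Notes to self, so I can redo this one cold. The forecaster could see the structures, the bonds that change, the level, the medium and what was asked; it could see no number from the calculation. The step as drawn: `c12ccc(cc2cnc[n:5]1)COc1cc(F)cc(c1)C1(OC)CCOCC1.Fc1ccc([CH2:8][Br:4])cc1>>C1OCCC(OC)(C1)c1cc(cc(OCc2cc3cnc[n+:5]([CH2:8]c4ccc(F)cc4)c3cc2)c1)F.[Br-:4]`. As drawn, the step is a displacement of halide from an alkyl halide by a pyridine-type ring nitrogen. On the left stand two neutral molecules, the substrate and the fluorobenzyl bromide; on the right stand a cation and a bromide anion. N5-C8 forms and C8-Br4 breaks.

The forecaster reasoned that N5 would use its lone pair to attack C8 from the back as bromide left. The forecaster reasoned that two neutral partners would become a cation and an anion. The forecaster thought the only help with that charge separation would come from the attraction inside the developing ion pair. The second ring nitrogen should make N5 a weaker nucleophile than the nitrogen of a simple pyridine. Alkylation should also disturb a fairly electron-poor ring system. Working the other way, the benzylic carbon should be a good substitution centre because the aryl ring would conjugate with it and help carry the developing positive charge. Bromide should be a good leaving group. The forecaster judged that the para fluorine and the distant ether groups would matter little. The forecaster concluded on a single figure for the barrier. The need for considerable charge separation should stretch C8-Br4 at the saddle. The forecaster pictured N5-C8 there as fairly advanced but loose at the benzylic centre.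

Now the calculation. The origin of energies and structures is OrbMol v2, a neural network potential. Numbers mean gas-phase free energy (298 K, 1 atm, Grimme's treatment of low modes), counted from the two partners' complex, unless said otherwise.

How high is the climb? The calculation arrives at a barrier of 37.0 kcal/mol; the blind forecast of 26.0 kcal/mol for the barrier was 11.0 kcal/mol too low. A single initial conformer lies behind the barrier.

Now the saddle point itself. Around C8, the optimised structure has an angle N5-C8-Br4 of 167° at the transition state. A note on terms: bond orders (Wiberg) and charges come from GFN2-xTB. The calculation assigns a bond order of 0.46 for N5-C8 in the transition state, and a bond order of 0.34 for C8-Br4.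

On to the lengths, nitrogen side: the computation returns N5-C8 of length 1.50 Å at the product end of the path. Next comes N5-C8 at 1.89 Å at the saddle point, and the guess of 2.05 Å for N5-C8 was 0.16 Å too long.

On the bromide side, the computed geometry has C8-Br4 at 1.96 Å at the start of the path. Beside that stands C8-Br4 at 2.63 Å in the transition structure, and the forecast of 2.52 Å for C8-Br4 was 0.11 Å too short. The potential stands in for ωB97M-V/def2-TZVPD.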